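At the reactant end of the path two separate molecules are present, and every bond drawn in them is intact. The reaction as drawn is `CC(=O)OCC[C:2]#[CH:6].C1CO[BH:7]O1>>CC(=O)OCC[C:2](=[CH2:6])[B:7]1OCCO1`. The step drawn here, read from left to right, is a hydroboration of an alkyne by a free monomeric borane, boron and hydrogen adding to one side over four centres.

One partner, `[CH:6]#[C:2]CCOC(C)=O`, is a terminal alkyne: C2 and C6 share a triple bond, C6 carries one hydrogen, and C2 carries a two-carbon chain that ends in the oxygen of an ester group. The other partner, `[BH:7]1OCCO1`, is a five-membered ring of boron, two oxygens and two carbons; its boron atom, B7, bears the hydrogen H7. The drawn product, `[CH2:6]=[C:2](CCOC(C)=O)[B:7]1OCCO1`, has B7 on C2 and the former H7 on C6, so C6 is a methylene end and C2 carries the chain, the boron ring and a double bond to C6. Two bonds form, C2-B7 and C6-H7, and one breaks, B7-H7. C2-C6 is a triple bond on the left of the drawing and a double bond on the right. The ester group and the ring oxygens stand outside the named atoms and look the same on both sides. What remains open is how these bonds stand along the path, how high the energy goes and where the transition state lies.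

For the energies that follow, here the level is B3LYP-D3(BJ)/def2-SVP in the gas phase, energies are told in electronic energy and a barrier is measured from the complex of the two partners, save where something else is named. Bond orders are Wiberg bond orders in the IAO basis.

Where do the atoms C2, B7, C6 and H7 stand at the opening of the stretch of the path in which the bonds change, and at what energy? In the calculation, 1% of the way along the stretch of the path in which the bonds change, the electronic energy at B3LYP-D3(BJ)/def2-SVP in the gas phase lies 17.7 kcal/mol above the complex of the two partners; C2-B7 measures 2.43 Å (bond order 0.12), C6-H7 measures 2.31 Å (0.00), B7-H7 measures 1.20 Å (0.93).

How do C2-B7, C6-H7 and B7-H7 stand further on? The calculation finds that 50% of the way along that stretch, the energy lies at 35.3 kcal/mol; C2-B7 measures 1.80 Å (bond order 0.46), C6-H7 measures 1.79 Å (0.11), B7-H7 measures 1.25 Å (0.72).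

The path goes on beyond the point at 50% of that stretch: the energy there is still 79.8 kcal/mol above the minimum at the product end of the path. The step comes out with a -44.5 kcal/mol reaction energy in electronic energy between the minima at the two ends of the path at B3LYP-D3(BJ)/def2-SVP in the gas phase.

Where does the transition state lie? In the calculation, 56% of the stretch of the path in which the bonds change lies before the transition state.

How high is that saddle point? The climb to it comes to a 36.4 kcal/mol barrier in electronic energy above the complex of the two partners at B3LYP-D3(BJ)/def2-SVP in the gas phase. Beside it stands a 37.3 kcal/mol barrier in electronic energy above the complex of the two partners at ωB97M-V/def2-TZVP//B3LYP-D3(BJ)/def2-SVP in the gas phase.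

How far have the three bonds come at the transition state? Early or late is judged here by the bond orders: on average the three forming and breaking bonds have come 37% of their way at the transition state (early under 40%, late over 60%), which makes it early; the place on the way, in per cent of the stretch, is a second measure.

Which of the two new bonds, C2-B7 or C6-H7, has come further there? C2-B7 is further along than C6-H7 at the transition state.

Along the path the bonds change in one stage.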